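`COCc1cccc[c:6]1[N+:5]#[C-:9]`

Two bonds have to change in this step: C6-C9 forms and C6-N5 breaks. In the reactant `[C-:9]#[N+:5][c:6]1ccccc1COC`, the ring carbon C6 is bonded to N5, and N5 is joined by a triple bond to the terminal carbon C9. The drawing places a formal positive charge on N5 and a formal negative charge on C9. In the product `COCc1cccc[c:6]1[C:9]#[N:5]`, C6 is bonded to C9, and C9 is joined by a triple bond to the terminal nitrogen N5, with no formal charge on either atom. C9 and N5 are triple-bonded in both drawings, so what differs between the two structures is which of these atoms is attached to C6. The ring position next to C6 carries a methoxymethyl group, made up of a methylene carbon, an oxygen and a methyl carbon. That group and the other ring atoms appear unchanged on both sides of the arrow.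

The step drawn here, read from left to right, is a rearrangement of an isocyanide to a nitrile.

The structures leave several matters open. How much energy does it take to reach the transition state? Where on the path does that transition state lie? Which end of the path lies lower in energy, and by how much? Do the two bonds change together or one after the other? Answering these calls for numbers. Energies are given in electronic energy at B3LYP-D3(BJ)/def2-SVP in the gas phase, unless something else is named, and a barrier is counted from the minimum at the reactant end of the path. Bond orders are Wiberg bond orders in the IAO basis.

The atoms to watch along the path are C6, N5 and C9, and two distances locate them at each point: the one between C6 and C9, and the one between C6 and N5. Setting out from the reactant, at 1% of the stretch of the path in which the bonds change the electronic energy at B3LYP-D3(BJ)/def2-SVP in the gas phase is 19.1 kcal/mol above the minimum at the reactant end of the path, with C6-C9 at 2.30 Å (bond order 0.05), C6-N5 at 1.43 Å (0.96).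

The next thing to look at is the same pair of distances around C6, now with the bond orders of both bonds read side by side. Next on the path, at 51% of that stretch the energy is 39.3 kcal/mol, with C6-C9 at 1.73 Å (bond order 0.53), C6-N5 at 1.64 Å (0.62). The point at 51% of that stretch is not the path's end: its energy stands 58.6 kcal/mol above the minimum at the product end of the path. The step has a reaction energy of -19.3 kcal/mol in electronic energy between the minima at the two ends of the path at B3LYP-D3(BJ)/def2-SVP in the gas phase.

Where, then, is the summit of the path, and how high does it stand? The transition state comes at 63% of the stretch of the path in which the bonds change. As for its overall form, the path has a single stage. The climb to the transition state comes out as a barrier of 40.9 kcal/mol in electronic energy above the minimum at the reactant end of the path at B3LYP-D3(BJ)/def2-SVP in the gas phase, beside a barrier of 36.0 kcal/mol in electronic energy above the minimum at the reactant end of the path at ωB97M-V/def2-TZVP//B3LYP-D3(BJ)/def2-SVP in the gas phase. Judged by how far the bond changes have come, the transition state is late.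

The question of order remains open. Do the two bonds change together or one after the other? C6-C9 is half changed at 53% of the stretch of the path in which the bonds change, and C6-N5 is half changed at 57% of that stretch.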